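`O=C1CC[N+:2](=[CH2:4])[N-:8]1.Fc1c(F)c(F)c([C:9]#[CH:6])c(F)c1F`

You asked: when the group on C9 of the alkyne changes, what happens to the barrier of this cycloaddition, and what changes along with it?

Let us take it slowly and start with the drawings, looking at what sits on the reacting atoms. One molecule is common to all five members, `O=C1CC[N+:2](=[CH2:4])[N-:8]1`. In it C4 is a methylene end, double-bonded to the positively charged N2. N8 is the negatively charged nitrogen, and it is bonded to N2 and to the carbonyl carbon of the ring. The other molecule is a terminal alkyne, for example `Fc1c(F)c(F)c([C:9]#[CH:6])c(F)c1F`, where C6 carries a hydrogen and C9 carries the group that varies.

Put the two side by side and you can read off the whole change. For the pentafluorophenyl member it is drawn as `O=C1CC[N+:2](=[CH2:4])[N-:8]1.Fc1c(F)c(F)c([C:9]#[CH:6])c(F)c1F>>O=C1CC[N:2]2[CH2:4][CH:6]=[C:9](c3c(F)c(F)c(F)c(F)c3F)[N:8]12`. C4-C6 forms and N8-C9 forms in the same step, C4-N2 drops to a single bond, and C6-C9 is drawn as a double bond in the product. All five members share these changes, and they differ at one position alone.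

Now sort the groups on C9 as drawn. Three members have a ring bonded directly to C9: pentafluorophenyl in `[CH:6]#[C:9]c1c(F)c(F)c(F)c(F)c1F`, 4-bromophenyl in `[CH:6]#[C:9]c1ccc(Br)cc1` and 4-pyridyl in `[CH:6]#[C:9]c1ccncc1`. Two members have a methylene between C9 and a functional group. These are (methoxycarbonyl)methyl in `C#CCC(=O)OC`, which ends in an ester group, and cyanomethyl in `C#CCC#N`, which ends in a cyano group.

What might one foresee from these drawings alone? A forecaster who saw no numbers tried exactly that. The forecaster reasoned that the dipole would react most readily with electron-poor, conjugated alkynes. It expected a ring on C9 to supply both features, and it thought that a methylene would insulate the triple bond. All three ring members were therefore expected to have lower barriers than the two methylene members. Among the rings the forecaster expected pentafluorophenyl to be lowest, with 4-pyridyl next and 4-bromophenyl after it. The forecaster reasoned that the cyano group would pull harder through the methylene than the ester, so cyanomethyl should lie below (methoxycarbonyl)methyl.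

Now we can turn to the energies, and first to how they are counted: unless something else is named, barriers are counted from the separated molecules and given in electronic energy, in the gas phase, at ωB97M-V/def2-TZVP//B3LYP-D3(BJ)/def2-SVP.

The blind forecast that the barriers would rise in the order the pentafluorophenyl member, the 4-pyridyl member, the 4-bromophenyl member, the cyanomethyl member and the (methoxycarbonyl)methyl member does not hold: in rising order of the barrier in electronic energy above the separated molecules at ωB97M-V/def2-TZVP//B3LYP-D3(BJ)/def2-SVP in the gas phase: the (methoxycarbonyl)methyl member, 3.1 kcal/mol; the pentafluorophenyl member, 4.8 kcal/mol; the cyanomethyl member, 6.0 kcal/mol; the 4-pyridyl member, 8.8 kcal/mol, and the 4-bromophenyl member, 8.9 kcal/mol, about the same.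

Across the series the calculation yields a range of 5.8 kcal/mol between the lowest and the highest value of the barrier in electronic energy above the separated molecules at ωB97M-V/def2-TZVP//B3LYP-D3(BJ)/def2-SVP in the gas phase in the series. The energies at the level of the geometries give a range of 5.6 kcal/mol between the lowest and the highest value of the barrier in electronic energy above the separated molecules at B3LYP-D3(BJ)/def2-SVP in the gas phase in the series.

Next we look at the two forming bonds at the saddle point, and one definition comes in here. By bond order is meant the Wiberg bond order in the IAO basis, at B3LYP-D3(BJ)/def2-SVP.

The transition state is early in all five members. Take the pentafluorophenyl ring on C9 to begin with: C4-C6 has made 37% of its change in bond order at the transition state of the pentafluorophenyl member, and N8-C9 has made 14% of its change in bond order. Moving to the ester group behind its methylene, C4-C6 has made 37% of its change in bond order at the transition state of the (methoxycarbonyl)methyl member, and N8-C9 has made 20% of its change in bond order. With bromine on the ring, C4-C6 has made 37% of its change in bond order at the transition state of the 4-bromophenyl member, and N8-C9 has made 16% of its change in bond order. With a ring nitrogen in its place, C4-C6 has made 37% of its change in bond order at the transition state of the 4-pyridyl member, and N8-C9 has made 15% of its change in bond order. Behind the other methylene, C4-C6 has made 35% of its change in bond order at the transition state of the cyanomethyl member, and N8-C9 has made 21% of its change in bond order.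

How evenly do the two bonds change in each member? In rising order of the synchronicity at the transition state: the pentafluorophenyl member, 0.55, and the 4-pyridyl member, 0.59, and the 4-bromophenyl member, 0.60, about the same; the (methoxycarbonyl)methyl member, 0.71, and the cyanomethyl member, 0.76, about the same.

One quantity remains, the reaction energy of each member. In rising order of the reaction energy in electronic energy between the separate, relaxed molecules of the two sides at ωB97M-V/def2-TZVP//B3LYP-D3(BJ)/def2-SVP in the gas phase: the cyanomethyl member, -63.2 kcal/mol, and the (methoxycarbonyl)methyl member, -62.9 kcal/mol, about the same; the pentafluorophenyl member, -59.0 kcal/mol, and the 4-pyridyl member, -58.3 kcal/mol, and the 4-bromophenyl member, -58.2 kcal/mol, about the same.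

Does the reaction energy go along with the barrier here?

Among the five members, in five of the six pairs that differ in both, the lower barrier in electronic energy above the separated molecules at ωB97M-V/def2-TZVP//B3LYP-D3(BJ)/def2-SVP in the gas phase goes with the lower reaction energy between the separate, relaxed molecules of the two sides, in the other one with the higher; in three further pairs the barrier differs though the reaction energy does not.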